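`[H]/[C-:1]=[N+:4](\O)C(=C)N.C=[CH2:7]`

Three bonds carry this step: C1-H7 forms, C1-C7 forms, and C7-H7 breaks. Reading the structures makes the bookkeeping plain. The first partner is `[H]/[C-:1]=[N+:4](\O)C(=C)N`, in which C1 is drawn with a negative formal charge, one hydrogen and a double bond to N4; N4 is drawn positive and also holds a hydroxyl group and the carbon of an amino-substituted vinyl group. The second partner is plain ethylene, `C=[CH2:7]`, and C7 is one of its two carbons, with H7 attached to it. In the product `C=C(N)[N:4](O)[CH2:1][CH:7]=C`, C1 has become a methylene carbon bonded to N4, to the former H7 and to C7. The carbon-carbon double bond of the ethylene stays where it was, so the new group on nitrogen is an allyl group. C1 has thus taken both ends of a bond between a vinyl carbon and its hydrogen. At the saddle point the reacting atoms C1, C7 and H7 form a ring of three atoms.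

What does it cost to bring two separate molecules to that point? And how much does the answer move when the same structures are handed to another level? A word on the convention is needed before any energy: the level is B3LYP-D3(BJ)/def2-SVP in the gas phase and the energies are given in electronic energy, unless something else is named; a barrier is counted from the separated molecules. All stationary points were optimised there, and each other level is a single point on those structures.

For the geometry's own level, the calculation gives a barrier in electronic energy above the separated molecules at B3LYP-D3(BJ)/def2-SVP in the gas phase that comes to 22.8 kcal/mol. What happens when the dispersion term is taken away and all else is kept? The calculation then gives a barrier in electronic energy above the separated molecules at B3LYP/def2-SVP//B3LYP-D3(BJ)/def2-SVP in the gas phase that comes to 27.5 kcal/mol. As for that term itself, at B3LYP-D3(BJ)/def2-SVP, in electronic energy, the D3(BJ) dispersion term lowers the barrier, counted from the separated molecules, by 4.7 kcal/mol.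

Next come the two levels with the triple-zeta basis set. For one of them the calculation gives a barrier in electronic energy above the separated molecules at M06-2X/def2-TZVP//B3LYP-D3(BJ)/def2-SVP in the gas phase that comes to 27.5 kcal/mol. According to the calculation, set against B3LYP-D3(BJ)/def2-SVP, M06-2X/def2-TZVP//B3LYP-D3(BJ)/def2-SVP raises the barrier, counted from the separated molecules, by 4.7 kcal/mol, both in electronic energy in the gas phase. For the other, the calculation gives a barrier in electronic energy above the separated molecules at ωB97M-V/def2-TZVP//B3LYP-D3(BJ)/def2-SVP in the gas phase that comes to 28.3 kcal/mol. By the same reckoning, set against B3LYP-D3(BJ)/def2-SVP, ωB97M-V/def2-TZVP//B3LYP-D3(BJ)/def2-SVP raises the barrier, counted from the separated molecules, by 5.5 kcal/mol, both in electronic energy in the gas phase.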